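At the reactant end of the path, every bond stands as drawn on the left of `CC(C)(C)OC(=O)[C:9]1=[CH:3][CH2:5][CH2:7]1>>CC(C)(C)OC(=O)[C:9]([CH:3]=[CH2:5])=[CH2:7]`. The molecule on the left is `CC(C)(C)OC(=O)[C:9]1=[CH:3][CH2:5][CH2:7]1`, a four-membered ring of carbon atoms with one double bond in it and a tert-butyl ester group on one of the two alkene carbons. The step drawn here, read from left to right, is an electrocyclic ring opening of a cyclobutene. Reading round the ring, C9 is the alkene carbon that carries the ester group through its carbonyl carbon, and it is doubly bonded to C3. C3 carries one hydrogen atom and is joined by a single bond to C5. C5 and C7 are both methylene carbons, bonded to each other, and C7 closes the ring through its single bond to C9. The ester group is the one substituent on the ring: C3, C5 and C7 carry hydrogen atoms alone. Its carbonyl carbon stands directly on the reacting atom C9, and the tert-butyl group is bonded to the ester oxygen, three bonds away from C9. Of the two methylene carbons, C7 is the one bonded to the ester-bearing carbon, and C5 is the one bonded to C3.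

Which bonds change can be read by comparing the two sides. C5 and C7 are bonded on the left and unbonded on the right: C5-C7 breaks, and it is the one bond of the step that is lost. It is the ring bond opposite the double bond. C5-C3 rises to a double bond, and C3 and C5 become a vinyl group attached to C9. C9-C7 rises to a double bond, and C7 becomes a terminal methylene group. C3-C9 drops to a single bond. All of these changes lie among the four ring carbons, and the bonds of the ester group are untouched. The product is `[CH2:5]=[CH:3][C:9](=[CH2:7])C(=O)OC(C)(C)C`, an open chain of four carbon atoms with two double bonds joined through the single bond C3-C9. The ester group stays on C9, an inner carbon of that chain.

How far a bond has come means the share that it has made of its change in Wiberg bond order between the path's two ends; energies are electronic, at B3LYP-D3(BJ)/def2-SVP, in the gas phase, counted from the minimum at the reactant end of the path. The barrier comes to 34.4 kcal/mol, the reaction energy to -7.4 kcal/mol. The saddle point has C5-C7 at 2.15 Å (bond order 0.62). The breaking bond has come 42% of its way at the saddle point; the 210 steps of its class computed alike show a median of 45%, eight of ten between 41% and 49%: this step lies at the lower edge of that span, within a point of its end. Cut in two at their median reaction energy, -9.5 kcal/mol, these steps part so: the more downhill half has its saddle points at a median of 46%, the other half at 43%: 3 points apart, the more downhill half the further along, but step by step no tie bears it out (a correlation of +0.08 between reaction energy and progress): in this class the two halves do not part clearly; this step is of the less downhill half. Beside two other classes computed alike, from the most downhill on, each with its median reaction energy and the median of how far the bonds have come at its saddle points: 123 steps of the kind a 1,3-dipolar cycloaddition of an azomethine ylide to an alkyne: -67.2 kcal/mol, 21%; 53 steps of the kind a [2+2] cycloaddition of a ketene with an alkene to a cyclobutanone: -28.4 kcal/mol, 41%; this step's own class, 210 steps: -9.5 kcal/mol, 45%. Eight of ten or more of the steps of this step's class keep within 4 points of its median; allow for as much on a next step of the class.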